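Notes to self on the allyl vinyl ether with the nitro group. The forecaster thought at once of a rearrangement through a chair-shaped ring of six reacting atoms. The starting ether is `O=[N+]([O-])/[CH:6]=[CH:3]\[O:7][CH2:2][CH:4]=[CH2:5]` and the aldehyde it turns into is `O=[N+]([O-])[C@@H:6]([CH2:5][CH:4]=[CH2:2])[CH:3]=[O:7]`. Reading the drawings: C6-C5 forms, O7-C2 breaks, C3-O7 rises to a double bond and C2-C4 rises to a double bond. C6-C3 drops to a single bond, and C4-C5 drops to a single bond. The nitro group stands on C6, the carbon that takes the new carbon-carbon bond.

Now the reasoning of the forecast, kept short. The forecaster reasoned that the nitro group polarises the vinyl ether part, with negative charge developing on C6 and spread into the nitro group. It reasoned that the allyl part would carry the compensating positive character. The forecaster argued that this pattern should help the rearrangement along, and that bond formation at C6 would be eased as well. The barrier was expected to come out below that of the parent ether without the nitro group. On geometry, the forecaster pictured a breaking carbon-oxygen bond that would be somewhat advanced, while the forming carbon-carbon bond should stay long. The forecaster judged both partial bonds to be intermediate between their values on the two sides, so it concluded that the transition state would be central.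

On to the computed saddle point, geometry to begin with. The ring of six atoms has the chair shape, and the path has a single stage. For the new carbon-carbon bond the optimised structure has C6-C5 measuring 2.37 Å at the transition state, on its way to C6-C5 measuring 1.54 Å at the product end of the path. The blind forecast of 2.30 Å for C6-C5 at the transition state was 0.07 Å too short, which counts as a hit. The ether bond starts with O7-C2 measuring 1.44 Å at the reactant end of the path and the saddle point shows O7-C2 measuring 1.98 Å at the transition state. About this second distance: the forecast of 1.95 Å for O7-C2 was 0.03 Å too short, which counts as a hit.

Next question: how far has each bond come? A convention is needed here: by bond order is meant the Wiberg bond order in the IAO basis, by charge the IAO charge, at B3LYP-D3(BJ)/def2-SVP. The two partial bonds carry a bond order of 0.28 for C6-C5 at the transition state and a bond order of 0.38 for O7-C2. In terms of progress, C6-C5 has made 29% of its change in bond order, and O7-C2 has made 59% of its change in bond order. For the sequence, along the path O7-C2 changes before C6-C5. The calculation also assigns a synchronicity of 0.65 at the transition state. For the pair of them, on average the two forming and breaking bonds stand at 44% of their change in bond order at the transition state. As to where the saddle point lies on the path, the blind forecast that the transition state would be central holds: the transition state is central.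

Charges, for my own reference, each beside its starting value. The ether oxygen goes from O7 with a charge of -0.27 e at the reactant end of the path to O7 with a charge of -0.38 e at the transition state. The nitro-bearing carbon is C6 with a charge of -0.18 e at the reactant end of the path and then C6 with a charge of -0.17 e at the transition state.

Finally the energies. Convention, said once: what follows is electronic energy at ωB97M-V/def2-TZVP on geometries from B3LYP-D3(BJ)/def2-SVP in the gas phase wherever nothing else is named, with each barrier counted from the reactant at its lowest located minimum. The rearrangement as a whole has a reaction energy in electronic energy between the separate, relaxed molecules of the two sides at ωB97M-V/def2-TZVP//B3LYP-D3(BJ)/def2-SVP in the gas phase that comes to -19.2 kcal/mol. A check on the medium: going from the gas phase to the SMD (solvation model based on density) continuum model of acetonitrile at B3LYP-D3(BJ)/def2-SVP, in electronic energy, moves the barrier, counted from the reactant at its lowest located minimum, by 0.3 kcal/mol, which counts as about the same. Among the other functionals tried on the same geometries, one result is a barrier of 24.9 kcal/mol in electronic energy above the reactant at its lowest located minimum at B3LYP-D3(BJ)/6-31G(d)//B3LYP-D3(BJ)/def2-SVP in the gas phase. Another is a barrier of 30.6 kcal/mol in electronic energy above the reactant at its lowest located minimum at ωB97X-D/6-311+G(d,p)//B3LYP-D3(BJ)/def2-SVP in the gas phase. The number to keep is a barrier of 31.3 kcal/mol in electronic energy above the reactant at its lowest located minimum at ωB97M-V/def2-TZVP//B3LYP-D3(BJ)/def2-SVP in the gas phase. The blind forecast of 25.0 kcal/mol for the barrier in electronic energy above the reactant at its lowest located minimum at ωB97M-V/def2-TZVP//B3LYP-D3(BJ)/def2-SVP in the gas phase was 6.3 kcal/mol too low.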